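`C[C:7](=[O:5])[O:8][CH2:9][C@H:3](C)c1ccc([N+](=O)[O-])cc1`

On C9 of this ester sits the acetate oxygen O8, and the neighbouring carbon C3 carries a methyl group, a benzene ring with a nitro group para to C3, and the hydrogen H3: `C[C:7](=[O:5])[O:8][CH2:9][C@H:3](C)c1ccc([N+](=O)[O-])cc1>>C[C:7]([OH:5])=[O:8].C[C:3](c1ccc([N+](=O)[O-])cc1)=[CH2:9]`.

As drawn, from left to right, this step is an ester pyrolysis (syn elimination of an acid from a carboxylic or carbonic ester).

The left side is one molecule, `C[C:7](=[O:5])[O:8][CH2:9][C@H:3](C)c1ccc([N+](=O)[O-])cc1`, the acetate ester of a primary alcohol. C9 is a methylene carbon, and C3 is a benzylic carbon and the one stereocentre of the ester, drawn with a fixed configuration; H3 is the only hydrogen on it. The right side is two molecules: acetic acid, `CC(=O)O`, and the alkene `[CH2:9]=[C:3](C)c1ccc([N+](=O)[O-])cc1`, an alpha-methylstyrene with a nitro group on its ring. C3 is no stereocentre in that alkene.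

In the ester, C7 is the carbonyl carbon and O5 the carbonyl oxygen. New on the product side is the H3-O5 bond, and O5 is now the hydroxyl oxygen of the acid. Gone are the H3-C3 bond and the C9-O8 bond. C3-C9 rises to a double bond, the carbon-carbon double bond of the alkene. Within the acid group, O8-C7 rises to a double bond and C7-O5 drops to a single bond: the oxygen once bound to C9 is the carbonyl oxygen of the acid. At the transition state the reacting atoms H3, C3, C9, O8, C7 and O5 form a ring of six atoms.

Both reaction energies are differences between the separate, relaxed molecules of the two sides, product side less reactant side; throughout this class one molecule becomes two; the geometries, the harmonic frequencies and the energies all come from one level, B3LYP-D3(BJ)/def2-SVP in the gas phase; 298.15 K, every species an ideal gas at 1 atm. In electronic energy the reaction energy is 16.8 kcal/mol, in free energy 2.1 kcal/mol: this step's correction comes to -14.7 kcal/mol. The entropy term alone comes to -12.1 kcal/mol: two molecules move and turn freely where one did, and what was vibration is now free motion; the remaining -2.6 kcal/mol of the correction comes from zero-point energy and thermal enthalpy. Class aside, over 8,144 computed steps in which one molecule becomes two, none larger than 24 non-hydrogen atoms, the median correction is -15.1 kcal/mol, four in five from -17.1 kcal/mol to -13.3 kcal/mol; for a similar step of a class not counted here: take 15.1 kcal/mol off its electronic reaction energy; margin 2.0 kcal/mol. That margin comes from the steps counted, most of which lose a small molecule, and does not hold for every class: many steps that split a molecule take off about 18 kcal/mol. In this class by itself 226 steps are counted: a median correction of -14.9 kcal/mol, with four in five from -15.9 kcal/mol to -14.0 kcal/mol; this step lies inside that range. The reaction energy in free energy of a further step of this class is estimated by its electronic reaction energy less 14.9 kcal/mol, the margin being 1.0 kcal/mol, as far as that range reaches from the median; the two margins come from how far the corrections scatter; the error of the level itself is in neither. Here the rule by the count of molecules yields 1.7 kcal/mol and the calculation 2.1 kcal/mol: a gap of 0.4 kcal/mol, inside that rule's margin of 2.0 kcal/mol. The class's rule yields 16.8 kcal/mol less 14.9 kcal/mol, that is 1.9 kcal/mol, and leaves 0.2 kcal/mol to the computed 2.1 kcal/mol: inside the class's margin of 1.0 kcal/mol; on this step the class's rule is the closer of the two.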